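`CC(=O)CC[C@@H](C(C)C)[C@@H]1[C@H]2CC[C:5](=[O:2])[C@H]21.[RuH:1]<-1<-2<-3<-4<-56(<-[cH]7[cH]5[c]4([cH]1[cH]2[c]37C)C(C)C)<-[NH:4](C)CC[O]6`

Let us start with what survives the step untouched. On both sides we see the methyl ketone at the end of the side chain, the isopropyl group on that chain, the cyclopropane fused to the five-membered ring, and the aromatic ring held on Ru1, with its methyl and isopropyl groups in place. The methyl group on N4 and the ethylene link from N4 to the oxygen on Ru1 also stay put. Now we put the whole step on the board. `CC(=O)CC[C@@H](C(C)C)[C@@H]1[C@H]2CC[C:5](=[O:2])[C@H]21.[RuH:1]<-1<-2<-3<-4<-56(<-[cH]7[cH]5[c]4([cH]1[cH]2[c]37C)C(C)C)<-[NH:4](C)CC[O]6>>CC(=O)CC[C@@H](C(C)C)[C@@H]1[C@H]2CC[C@@H:5]([OH:2])[C@H]21.[Ru:1]1<-2<-3<-4<-5<-6(<-[cH]7[c]2([cH]6[cH]5[c]4([cH]37)C(C)C)C)[N:4](CC[O]1)C`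

The energies and geometries were taken from OrbMol v2, which is a neural network potential. We read the drawing from the metal outward. Arrows in the drawing mark atoms through which ligands lend electrons to the metal, and neighbouring carbons with arrows are held side-on as one unit. In the starting complex Ru1 carries cymene and an amino alkoxide. Ru1 also bears H1, and N4 bears H4 beside its methyl group, which puts both mobile hydrogens on the metal fragment. The other partner brings O2-C5, the carbonyl inside the five-membered ring, with the cyclopropane on its neighbouring carbon, while the chain ketone takes no part. The drawing also fixes one configuration at C5 in the alcohol. The drawing shows a transfer of two hydrogens, one from ruthenium and one from nitrogen, to a carbonyl group. By the drawing, C5-H1 and O2-H4 form, and Ru1-H1 and N4-H4 break.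

The drawing leaves several things open, and we write them down as questions. Do the partners drift apart before the step or after it? How far has each hydrogen travelled at the top of the path? Does the path pass through any stop between the ketone and the alcohol? What does the passage cost, and which side of the step sits on top in energy?

Take the partners first. At the start and at the end the two drawn molecules lie together as one complex. Bond lengths at the start and the end are left out, as too few were checked.

Now we turn to the top of the path, and we follow H1 first. Ru1-H1 measures 1.88 Å at the saddle, and C5-H1 is 1.21 Å at the transition state. Then we follow H4. N4-H4 is 1.18 Å in the transition state, and at the saddle point O2-H4 is 1.32 Å. At the transition state the hydride lies nearer to carbon than to the metal but still bridges both, and the proton is on the move. The two transfers get a look next. At the transition state the angle Ru1-H1-C5 comes to 153°, and at the saddle point the angle N4-H4-O2 comes to 170°. The frame around them gets its own entry. O2-C5 is 1.33 Å at the saddle point, and at the transition state Ru1-N4 measures 2.11 Å. That leaves our question about stops along the way. The path runs through to the alcohol, and it is less sure that no ion pair, with the hydride alone moved, lies on the way behind a saddle point of its own.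

Now the energies. OrbMol v2 aims to copy ωB97M-V/def2-TZVPD; a small network taught at that level on like steps corrected its electronic energies. We add one note. Zero-point energy is not part of the electronic energies, and a hydrogen moves in this step. The scale is gas-phase electronic energy, from the first minimum. We write a 15.4 kcal/mol barrier for the forward step. A single conformer and arrangement of the partners was followed, and a lower one is not ruled out. The two ends get their own line. The end lies 1.4 kcal/mol above the start. The last entry on the board is 14.0 kcal/mol for the reverse step.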